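How high is the barrier for this acetyl group to reach the alcohol, and where does the proton sit at the saddle point?

Let us begin with the drawn structures: `Cc1cc(C#N)ccc1-c1cnn2c1C[C@@H]([OH:1])C2.CN(C)c1cc[n+:4]([C:5](C)=O)cc1.CC(C)C(=O)[O-:3]>>Cc1cc(C#N)ccc1-c1cnn2c1C[C@@H]([O:1][C:5](C)=O)C2.CC(C)C(=O)[OH:3].CN(C)c1cc[n:4]cc1`

As drawn, the step is an acyl transfer from an acyl pyridinium ion to an alcohol, with a carboxylate taking the proton.

Read the left side one species at a time. The substrate carries a hydroxyl group, with O1 bonded to H1. In the acetyl dimethylaminopyridinium, the acetyl carbon C5 is bonded to the ring nitrogen N4, which bears the formal positive charge. The isobutyrate bears its formal negative charge on O3. On the right, O1 is bonded to C5 in the ester, the former H1 is bonded to O3 in the carboxylic acid, and N4 is a neutral ring nitrogen. So O1-C5 and H1-O3 form, while C5-N4 and O1-H1 break.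

Before any calculation, what could one say from these drawings? The forecaster saw the drawings, the changing bonds, the method and what was asked, but no number. The forecaster reasoned that C5 should be strongly electrophilic next to the positive ring nitrogen. It reasoned that C5-N4 should be weak and that the neutral pyridine should leave readily. The forecaster expected both features to favour a low barrier. It expected a tightly bound ion pair in the gas phase. The carboxylate would have to give up part of that attraction to accept the proton. The forecaster expected a strongly downhill change with the charges neutralised. The forecaster concluded with a figure for the barrier above the ion pair.

The proton came next. The forecaster judged that a carboxylate alone should be a weaker base in the gas phase than an alkoxide. It reasoned that O1 should take on oxonium character on bonding to C5. That character would make its proton far more acidic. The forecaster expected the highest point to come with the proton in flight between the two oxygens. The forecaster pictured O1-H1 strongly stretched and H1-O3 slightly longer.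

Now to the calculation. The energies and structures were computed with OrbMol v2, a neural network potential. The potential mimics ωB97M-V with def2-TZVPD. Electronic energies were corrected by a small network taught on similar steps at the potential's target DFT level. For the energies, the measure is gas-phase electronic energy, from the reactant-side minimum; at the reactant end the molecules lie together as one complex.

The whole step comes with an energy of reaction of -18.1 kcal/mol between the two end minima, with the products still together as one complex. The climb itself is an activation barrier of 7.8 kcal/mol. The blind guess of 10.0 kcal/mol for the barrier came out 2.2 kcal/mol too high. The barrier counts from one conformer and arrangement of the partners, and a lower one is not ruled out.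

Turn to the geometries at the acetyl carbon, which show C5-N4 of length 1.46 Å at the start of the path and C5-N4 at 1.51 Å at the saddle. On its oxygen side stand O1-C5 at 2.09 Å at the saddle point and O1-C5 at 1.36 Å at the product end.

To compare the bonds, note that the Wiberg bond orders come from GFN2-xTB. The acetyl carbon has O1-C5 with a bond order of 0.23 at the saddle beside C5-N4 with a bond order of 0.85. The proton has O1-H1 with a bond order of 0.37 beside H1-O3 with a bond order of 0.45.

Finally, the proton's distances. The reactant has O1-H1 measuring 0.99 Å at the path's start, and the saddle point has an O1-H1 distance of 1.22 Å in the transition state. The guess of 1.20 Å for O1-H1 was 0.02 Å too short. On the carboxylate oxygen, the product has H1-O3 at 0.98 Å at the path's end, and the saddle point has an H1-O3 distance of 1.19 Å at the transition state. The forecast of 1.23 Å for H1-O3 lay 0.04 Å too long. The electronic energies include no zero-point energy, and a hydrogen moves in this step. The path ends with the pyridine off the carbon, and a shallow adduct in between cannot be ruled out at the reference level.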